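Which bonds does this step make, and what sits on the atoms that react?

Start with the groups on those atoms, as the drawing has them: `[CH:5]#[N+:9][S-:3].c1ccc([C:1]2=[CH:4]CCC2)nc1>>c1ccc([C@@:1]23CCC[C@@H:4]2[CH:5]=[N:9][S:3]3)nc1`. As drawn, from left to right, this step is a 1,3-dipolar cycloaddition of a nitrile sulfide to an alkene.

On the left stand two molecules. One, `[CH:5]#[N+:9][S-:3]`, is an open chain of three heavy atoms, C5, N9 and S3, with one hydrogen on C5; formally N9 is positive and S3 negative. The other, `[CH:4]1=[C:1](c2ccccn2)CCC1`, is a cyclopentene whose double bond is C4-C1. C1 bears a pyridine ring, joined through the ring carbon next to the pyridine nitrogen, and C4 bears one hydrogen.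

On the right stands a single molecule, `[CH:5]1=[N:9][S:3][C@:1]2(c3ccccn3)CCC[C@H:4]12`, with no formal charges. Two bonds form. C5-C4 is a new bond between the end carbon of the nitrile sulfide and the alkene carbon with the hydrogen; S3-C1 is a new bond between the sulfur and the alkene carbon with the pyridine ring. The product holds a new five-membered ring, with sulfur and nitrogen as neighbours, fused to the carbocycle. No bond is gone outright: C4-C1 drops to a single bond, and C5-N9, triple on the left, is drawn double on the right. C1 and C4 are stereocentres in the product, each drawn with a definite configuration.

In this class two molecules become one; the geometries, the harmonic frequencies and the energies all come from one level, B3LYP-D3(BJ)/def2-SVP in the gas phase; a reaction energy here is the product side's energy less the reactant side's, taken between the separate, relaxed molecules of the two sides; 298.15 K, every species an ideal gas at 1 atm. The electronic reaction energy of this step, -45.1 kcal/mol, becomes -28.6 kcal/mol in free energy: the correction amounts to +16.5 kcal/mol. +13.5 kcal/mol is the entropy term by itself: two freely moving molecules have become one, which trades translation and rotation for vibration; the remaining +3.0 kcal/mol of the correction comes from zero-point energy and thermal enthalpy. Over all 22,021 computed steps in which two molecules become one, whatever their class, none larger than 28 non-hydrogen atoms, around a median of +18.1 kcal/mol, four in five of the corrections lie from +16.1 kcal/mol to +19.7 kcal/mol; for a step whose class is not counted, that gives: electronic reaction energy plus 18.1 kcal/mol, margin 2.0 kcal/mol. That count is mostly of cycloadditions, though, and a whole class of any kind can lie outside its margin, often at about 15 kcal/mol. Among 792 counted steps of this class the median correction is +17.5 kcal/mol; +16.2 kcal/mol to +18.8 kcal/mol holds four in five; this step's own correction lies inside that range. To estimate the reaction energy in free energy of a further step of this class, add 17.5 kcal/mol to its electronic reaction energy and allow 1.3 kcal/mol (how far that range reaches from its median); neither margin says how accurate a reaction energy is at this level: each measures the spread of the correction. On this step the coarser rule gives -27.0 kcal/mol against -28.6 kcal/mol computed: 1.6 kcal/mol apart, inside the coarser rule's margin of 2.0 kcal/mol. Worked with the class's median, -45.1 kcal/mol plus 17.5 kcal/mol comes to -27.6 kcal/mol, 1.0 kcal/mol from the computed -28.6 kcal/mol, inside the class's margin of 1.3 kcal/mol; the nearer estimate is the class's. B3LYP-D3(BJ)/def2-SVP puts this step's electronic reaction energy too high: on the same geometries ωB97M-V/def2-TZVP gives -52.3 kcal/mol.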